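Two paths leave one starting structure, `O=C1C=C[C@@H]1F`, and your first job today is to see what differs between them. Here is the Z-alkene path as drawn, with labels on the reacting atoms: `O=[C:9]1[CH:7]=[CH:3][C@@H:8]1F>>O=[C:9]=[CH:7]/[CH:3]=[CH:8]\F`. What can you read off that drawing? The starting molecule has a ring of four atoms. Walk around it: C9 carries the carbonyl oxygen, C7 and C3 share the ring double bond, and C8 carries the fluorine and one hydrogen. C8 is joined to C9, and that link closes the ring.

Which bond breaks? C9-C8 breaks, and the ring opens into a chain. What happens to the other bonds as drawn? C9-C7 rises to a double bond, C3-C8 rises to a double bond, and C7-C3 drops to a single bond. C8 keeps its fluorine and its hydrogen and becomes one end of the new alkene.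

Now the fork. Does the second path break a different bond? It breaks C9-C8 as well, and the atoms end up linked in the same order. The paths go by the name of the new alkene: the Z-alkene path ends at `O=C=C/C=C\F`, and the E-alkene path ends at `O=C=C/C=C/F`.

That leaves three open questions for you. How far has the breaking bond come at each transition state? How high is each barrier? And what can be said about the two transition states side by side?

Let us walk along each path, beginning with the breaking bond. One definition comes in here: by bond order is meant the Wiberg bond order in the IAO basis, at B3LYP-D3(BJ)/def2-SVP. On the way up the first path, C9-C8 has covered 58% of the way to its product bond order at the Z-alkene transition state. Turn to the second path, and C9-C8 has covered 57% of the way to its product bond order at the E-alkene transition state.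

Now for the heights. You need the convention for the energies: the level is ωB97M-V/def2-TZVP//B3LYP-D3(BJ)/def2-SVP in the gas phase, the energies are given in electronic energy and a barrier is counted from the reactant at its lowest located minimum, unless something else is named. What barrier does each path have? Going from the Z-alkene path to the E-alkene path lowers the barrier in electronic energy above the reactant at its lowest located minimum at ωB97M-V/def2-TZVP//B3LYP-D3(BJ)/def2-SVP in the gas phase by 12.1 kcal/mol, from 37.6 kcal/mol to 25.5 kcal/mol. And the verdict on the two paths? The E-alkene path is favoured over the Z-alkene path, of the paths computed.

What can you say about the two transition states? Take the breaking bond again and set the two paths side by side: the share of its change in bond order that C9-C8 has made at the Z-alkene transition state, 58%, and that at the E-alkene transition state, 57%, are about the same. Where does each saddle point stand along its path? The transition state is central in both paths.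

Look next at the far end of each path, the two products. How do their reaction energies compare? The reaction energy in electronic energy between the reactant and the product, each at its lowest located minimum at ωB97M-V/def2-TZVP//B3LYP-D3(BJ)/def2-SVP in the gas phase on the E-alkene path, -3.3 kcal/mol, is higher than that on the Z-alkene path, -5.3 kcal/mol.

One more question remains for you to weigh. How do the two barriers stand with the method used for the geometries? The barrier in electronic energy above the reactant at its lowest located minimum at B3LYP-D3(BJ)/def2-SVP in the gas phase on the E-alkene path, 21.7 kcal/mol, is lower than that on the Z-alkene path, 33.9 kcal/mol.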